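Which bonds have to be made and broken, named by their atom labels, in `N#C[C:3]1=[C:7](C#N)[C@H:8]2[CH2:4][CH2:1][C@@H:9]1[CH:10]=[C:11]2c1ccc(Br)cc1>>N#C[c:3]1[c:7](C#N)[cH:8][c:11](-c2ccc(Br)cc2)[cH:10][cH:9]1.[CH2:4]=[CH2:1]`?

The step drawn here, read from left to right, is a retro-Diels-Alder loss of an alkene from a bicyclooctadiene to an arene.

What is the reactant? Its skeleton has two bridgehead carbons, C8 and C9, each bearing one hydrogen. Three bridges of two carbons join them: C7 and C3, double-bonded to each other; C11 and C10, also double-bonded to each other; and the saturated pair C4 and C1.

What sits at the reacting atoms? C3 and C7 each carry a cyano group. C11 carries a phenyl ring with bromine at its para position, and C10 carries one hydrogen. C4 and C1 are methylene groups, with two hydrogens each.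

Which bonds are lost? Two bonds break: C8-C4 and C9-C1. Each joins a bridgehead to the saturated bridge.

Which bonds are made? No bond forms between atoms that were apart in the reactant; the remaining changes lie in bonds already drawn.

What becomes of the saturated bridge? C1-C4 rises to a double bond, and C4 and C1 leave as ethene, `C=C`.

What becomes of the other six carbons? C8-C7, C8-C11, C3-C9 and C9-C10 gain double-bond character. C7-C3 and C10-C11, drawn double in the reactant, are drawn as aromatic ring bonds in the product. The new six-membered ring of `N#C[c:3]1[cH:9][cH:10][c:11](-c2ccc(Br)cc2)[cH:8][c:7]1C#N` runs through C3, C7, C8, C11, C10 and C9, with the cyano groups on neighbouring C3 and C7, the aryl group on C11, and one hydrogen on each of C8, C9 and C10.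

Both barriers are electronic energies in the gas phase, counted from the reactant at its lowest located minimum, on geometries from B3LYP-D3(BJ)/def2-SVP.

This step's barrier is 32.3 kcal/mol at B3LYP/def2-SVP and 30.9 kcal/mol at B3LYP-D3(BJ)/def2-SVP: it moves by -1.4 kcal/mol.

In its class, 112 steps computed alike, the same change comes to -1.1 kcal/mol in the median and to between -1.5 kcal/mol and -0.8 kcal/mol in eight of ten: this step lies inside that span.

In eight of ten or more of these steps the class's median, added to the barrier at B3LYP/def2-SVP, gave the barrier at B3LYP-D3(BJ)/def2-SVP to within 0.4 kcal/mol: on a next step of the class computed alike allow for that much.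

On this step itself 32.3 kcal/mol with the median added gives 31.2 kcal/mol, 0.3 kcal/mol from the 30.9 kcal/mol at B3LYP-D3(BJ)/def2-SVP: within that allowance; taken as it is, the barrier at B3LYP/def2-SVP misses that at B3LYP-D3(BJ)/def2-SVP by 1.4 kcal/mol; this step is one of the 112 steps counted.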